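`CC(C)(C)[S@:7](=[O:9])[S:4][CH2:1]c1ccco1>>CC(C)(C)[S:7][OH:9].c1coc([CH:1]=[S:4])c1`

`CCC[CH2:1][S:4][S@:7](C(C)(C)C)=[O:9]>>CCC[CH:1]=[S:4].CC(C)(C)[S:7][OH:9]`

Read from left to right, both reactions drawn here are of one class: each is a syn elimination of a thiosulfinate over five centres, giving a thiocarbonyl compound and a sulfenic acid.

The single change between the two structures lies on C1: the 2-furyl member carries there a furan ring, a ring of five atoms, bonded through the ring carbon next to the ring oxygen, and the propyl member carries an unbranched chain of three carbons. The rest of the two reactants is identical. In each, a tert-butyl group stands on S7, which bears O9 as a doubly bonded oxygen and is joined by a single bond to S4. S4 in turn is joined to C1, a methylene carbon, and H1 is one of the two hydrogens on C1. In both reactions the H1-O9 bond forms, and the H1-C1 and S4-S7 bonds break. C1-S4 rises to a double bond, and S7-O9 drops to a single bond. The varied group is thus bonded directly to a reacting atom, C1, and no bond inside that group changes as drawn. One product of each reaction is tert-butyl sulfenic acid, with the former H1 on O9. The other is a thioaldehyde in which C1 retains one hydrogen and the varied group.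

The zero of both barriers is the reactant at its lowest located minimum; a gap is called only where it is larger than 1.0 kcal/mol; the geometries come from B3LYP-D3(BJ)/def2-SVP for both kinds of energy, the harmonic frequencies from the same level; the barriers are told at B3LYP-D3(BJ)/def2-SVP, in the gas phase, all of them; for the free energies every molecule counts as an ideal gas at 1 atm and 298.15 K.

The 2-furyl member comes to a barrier of 14.8 kcal/mol in electronic energy, the propyl member to one of 17.2 kcal/mol; between the two lies a gap of 2.4 kcal/mol, the 2-furyl member being the lower.

In free energy the calculation gives 11.8 kcal/mol for the 2-furyl member and 14.3 kcal/mol for the propyl member; the 2-furyl member's is the lower by 2.5 kcal/mol.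

From electronic energy to free energy the 2-furyl member's barrier moves by -3.0 kcal/mol and the propyl member's by -2.9 kcal/mol; the propyl member's barrier less the 2-furyl member's makes a gap of +2.4 kcal/mol before the change and of +2.5 kcal/mol after, a move of 0.1 kcal/mol.

With 64 pairs of 51 reactions of this class counted, a barrier's move has a median size of 3.3 kcal/mol, a gap's move one of 0.4 kcal/mol, and eight of ten gaps move by no more than 0.7 kcal/mol; the order that is called in electronic energy, in 32 pairs, stands in free energy in 23, is turned round in none and is too close to call in 9; this pair is among those counted.

As for a further pair of this class, the estimate of the gap in free energy is the gap in electronic energy, to within 0.7 kcal/mol in eight cases of ten; a barrier by itself moves by 3.3 kcal/mol in the median, at least twice as far as a gap (0.4 kcal/mol); these numbers are on the change of the kind of energy alone, not on how true the harmonic treatment is.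

Here the gap moves by 0.1 kcal/mol and so lies within the 0.7 kcal/mol that eight of ten keep; the 2-furyl member has the lower barrier in electronic energy and in free energy alike: the order holds.

How often such an estimate holds was counted on some computed cases of the class; for further cases it may hold less often.

Oxidised sulfur needs a larger basis than def2-SVP. B3LYP-D3(BJ)/def2-SVP puts the electronic barriers too low: on the same geometries ωB97M-V/def2-TZVP gives 25.5 kcal/mol for the 2-furyl member and 27.8 kcal/mol for the propyl member.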